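In `CO[C:5]1=[C:3]([Si](C)(C)C)[CH2:2][N:8]=[N:9][CH2:1]1>>CO[C:5]([C:3]([Si](C)(C)C)=[CH2:2])=[CH2:1].[N:8]#[N:9]` the ring is six-membered and holds two methylene carbons, C1 and C2, each bonded to one nitrogen of the N8-N9 double bond. C1 is bonded to C5, which carries the methoxy group, and C2 is bonded to C3, which carries the trimethylsilyl group. C3 and C5 are the two ends of the ring's carbon-carbon double bond.

As drawn, from left to right, this step is a retro-Diels-Alder loss of dinitrogen from a 3,6-dihydropyridazine to a diene.

What has to change? C2-N8 and C1-N9 break. C2-C3 rises to a double bond, C5-C1 rises to a double bond, and C3-C5 drops to a single bond. N8 and N9 leave as `N#N`, and the diene `C=C(OC)C(=C)[Si](C)(C)C` remains.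

The saddle point and the minima on both sides were optimised at B3LYP-D3(BJ)/def2-SVP, and each other level named here is a single point on those geometries. Three things have to be known. How high is the barrier at each level? What is the reaction energy at each level? How far does each barrier lie from the value at the geometry's own level?

Energies are given in electronic energy at B3LYP-D3(BJ)/def2-SVP in the gas phase, unless something else is named, and a barrier is counted from the reactant at its lowest located minimum. To get across, the step has to pass a 9.2 kcal/mol barrier in electronic energy above the reactant at its lowest located minimum at B3LYP-D3(BJ)/def2-SVP in the gas phase. Take next a single point that changes the basis set alone: it gives an 8.1 kcal/mol barrier in electronic energy above the reactant at its lowest located minimum at B3LYP-D3(BJ)/def2-TZVP//B3LYP-D3(BJ)/def2-SVP in the gas phase. Two levels keep the basis set of the geometry and change the functional. The first of them gives a 13.0 kcal/mol barrier in electronic energy above the reactant at its lowest located minimum at PBE0-D3(BJ)/def2-SVP//B3LYP-D3(BJ)/def2-SVP in the gas phase. The second gives a 14.9 kcal/mol barrier in electronic energy above the reactant at its lowest located minimum at ωB97X-D/def2-SVP//B3LYP-D3(BJ)/def2-SVP in the gas phase. Two levels remain, and these differ from the geometry's own level in both functional and basis set. One of them gives an 11.5 kcal/mol barrier in electronic energy above the reactant at its lowest located minimum at M06-2X/6-311+G(d,p)//B3LYP-D3(BJ)/def2-SVP in the gas phase. The other gives a 12.6 kcal/mol barrier in electronic energy above the reactant at its lowest located minimum at ωB97M-V/def2-TZVP//B3LYP-D3(BJ)/def2-SVP in the gas phase.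

Now the reaction energies, in the same order of levels. The geometry's own level has a reaction energy of -31.8 kcal/mol in electronic energy between the separate, relaxed molecules of the two sides at B3LYP-D3(BJ)/def2-SVP in the gas phase. The single point with the changed basis set gives a reaction energy of -37.6 kcal/mol in electronic energy between the separate, relaxed molecules of the two sides at B3LYP-D3(BJ)/def2-TZVP//B3LYP-D3(BJ)/def2-SVP in the gas phase. The two levels on the basis set of the geometry give a reaction energy of -23.9 kcal/mol in electronic energy between the separate, relaxed molecules of the two sides at PBE0-D3(BJ)/def2-SVP//B3LYP-D3(BJ)/def2-SVP in the gas phase and a reaction energy of -29.9 kcal/mol in electronic energy between the separate, relaxed molecules of the two sides at ωB97X-D/def2-SVP//B3LYP-D3(BJ)/def2-SVP in the gas phase. The remaining pair gives a reaction energy of -37.3 kcal/mol in electronic energy between the separate, relaxed molecules of the two sides at M06-2X/6-311+G(d,p)//B3LYP-D3(BJ)/def2-SVP in the gas phase and a reaction energy of -37.7 kcal/mol in electronic energy between the separate, relaxed molecules of the two sides at ωB97M-V/def2-TZVP//B3LYP-D3(BJ)/def2-SVP in the gas phase.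

How far, then, does each barrier lie from the value at the geometry's own level? Take the change of basis set alone: set against B3LYP-D3(BJ)/def2-SVP, B3LYP-D3(BJ)/def2-TZVP//B3LYP-D3(BJ)/def2-SVP lowers the barrier, counted from the reactant at its lowest located minimum, by 1.1 kcal/mol, both in electronic energy in the gas phase. For the first of the two levels on the geometry's basis set, set against B3LYP-D3(BJ)/def2-SVP, PBE0-D3(BJ)/def2-SVP//B3LYP-D3(BJ)/def2-SVP raises the barrier, counted from the reactant at its lowest located minimum, by 3.8 kcal/mol, both in electronic energy in the gas phase. For the second, set against B3LYP-D3(BJ)/def2-SVP, ωB97X-D/def2-SVP//B3LYP-D3(BJ)/def2-SVP raises the barrier, counted from the reactant at its lowest located minimum, by 5.7 kcal/mol, both in electronic energy in the gas phase. For the remaining pair, set against B3LYP-D3(BJ)/def2-SVP, M06-2X/6-311+G(d,p)//B3LYP-D3(BJ)/def2-SVP raises the barrier, counted from the reactant at its lowest located minimum, by 2.3 kcal/mol, both in electronic energy in the gas phase, and set against B3LYP-D3(BJ)/def2-SVP, ωB97M-V/def2-TZVP//B3LYP-D3(BJ)/def2-SVP raises the barrier, counted from the reactant at its lowest located minimum, by 3.4 kcal/mol, both in electronic energy in the gas phase.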